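A: Take `C=[C:1]([C:5](=[NH2+])[O:8][CH2-:9])[CH3:6]`, which without labels is `C=C(C)C(=[NH2+])O[CH2-]`. C1 holds three carbon neighbours: a terminal methylene group by a double bond, the methyl carbon C6, and C5. C5 is drawn with a double bond to a nitrogen that bears a formal positive charge, and with a single bond to O8. O8 in turn holds C9, a methylene carbon with a formal negative charge and only that one heavy neighbour.

B: A carbon with a formal negative charge on one side of the drawing, a methyl group on the other. What does the opening step change?

A: In step 1 C9-C6 forms and C6-C1 breaks. That gives `C=[C:1]=[C:5](N)[O:8][CH2:9][CH3:6]`, or `C=[C:1]=[C:5](N)[O:8][CH2:9][CH3:6]`. Read it against the reactant. C9 and C6 are bonded, and with O8 they make up an ethoxy group on C5. C1 has two neighbours left, both carbon, with a double bond to each: C5-C1 rises to a double bond, and C1 is the middle carbon of an allene. The nitrogen is a plain amino group, and no formal charge remains in the drawing.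

B: Is the terminal methylene group touched?

A: It stands in both drawings of this step with its double bond to C1.

B: How high is the barrier for this methyl shift?

A: The conventions come before any number. All energies here are electronic energies, without zero-point or thermal corrections, at B3LYP-D3/TZVP in the gas phase; a barrier counts from the molecule before its step, optimised on its own. Energies: the RGD1 data set's own, at B3LYP-D3/TZVP; bond orders and charges: ours, at B3LYP-D3(BJ)/def2-SVP on its geometries; the set tied each saddle point to its reaction by a trained classifier and reports no path followed from any of them at a DFT level. The data set lists step 2 in the opposite direction: there the side told here as the reactant is listed as the product, and the barrier told here is counted from the data set's own energies of the saddle point and of that side. The methyl shift comes out with a barrier of 51.2 kcal/mol for step 1. Beside it stands a reaction energy of -22.5 kcal/mol for step 1.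

B: And the way back?

A: The back reaction has a reverse barrier of 73.7 kcal/mol for step 1.

B: Now the saddle point. How long are the two changing bonds in that picture?

A: The optimised structure has C9-C6 at 2.09 Å and C6-C1 at 1.96 Å at the saddle point of step 1.

B: And how much bond is there in each?

A: A word on the terms: charges are IAO charges and bond orders are Wiberg bond orders in the IAO basis, at B3LYP-D3(BJ)/def2-SVP on the data set's geometries. The saddle point shows C9-C6 with a bond order of 0.49 at the saddle point of step 1 and C6-C1 with a bond order of 0.53. The bond beside them, which the drawings turn from single to double, appears as C5-C1 with a bond order of 1.44.

B: Before the second step: what is a label worth once we carry it from one entry to the next?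

A: That has to be said plainly. The labels are carried from one step into the next, so that an atom has one label throughout. Where a molecule has several like atoms, which of them gets the label is our convention, no finding. Now the molecule to read is `C=[C:1]=[C:5](N)[O:8][CH2:9][CH3:6]`. C9 is bonded to O8, O8 to C5, and C5 to C1 by a double bond. In step 2 C9-C1 forms and C9-O8 breaks.

B: Then the reacting atoms C1, C5, O8 and C9 form a ring of four atoms at the transition state.

A: Yes. The change gives `C=[C:1]([C:5](N)=[O:8])[CH2:9][CH3:6]`, or `C=[C:1]([CH2:9][CH3:6])[C:5](N)=[O:8]`. The ethyl group, C9 with C6, now sits on C1. C5-O8 rises to a double bond, and C5-C1 drops to a single bond. C5 with its oxygen and its amino group reads as a primary amide group. C1 has its double bond to the terminal methylene group in this drawing too, and the allene is gone.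

B: How high is this barrier?

A: For the ethyl shift from oxygen to carbon the calculation finds a barrier of 47.5 kcal/mol for step 2. It comes with a reaction energy of -49.8 kcal/mol for step 2. For the back reaction there is a reverse barrier of 97.3 kcal/mol for step 2.

B: And the ring at the saddle point: what distances does C9 have to its two partners?

A: The computed geometry has C9-O8 at 2.08 Å and C9-C1 at 2.48 Å at the saddle point of step 2. The two changing bonds appear as C9-O8 with a bond order of 0.36 and C9-C1 with a bond order of 0.38. The two bonds that change in order alone appear as C5-C1 with a bond order of 1.17 and C5-O8 with a bond order of 1.42.

B: What has changed between the first drawing and the last?

A: The labels tell it. From the first structure to the last, by the labels: C9-C6 and C9-C1 are there at the end and were not at the start; C6-C1 and C9-O8 were there at the start and are not at the end.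

B: With all three sides drawn, what does the energy profile of this chain of steps look like as a whole?

A: A caution comes before the answer. Each step is an entry of its own in the data set; we have joined them: one entry's product is the next entry's reactant, and its energies in the two entries agree within 0.05 kcal/mol. Whether a molecule would take this road, the numbers do not say. Set on one scale, the chain has the product of step 1 lying 22.5 kcal/mol below the starting molecule.

B: Then the top.

A: The saddle point of step 1, 51.2 kcal/mol above the starting molecule, is the highest point of this chain.

B: And the two steps set against each other.

A: The largest barrier, 51.2 kcal/mol, is step 1's, and no rise to a later saddle point is larger: judged by electronic energy, step 1 is the slowest step of this chain. As for the amide side, this chain ends 72.3 kcal/mol below the starting molecule.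

B: That leaves the place of the other saddle point on this scale.

A: On the saddle point of the ethyl shift: step 2's barrier, 47.5 kcal/mol, is counted from the product of step 1, which lies 22.5 kcal/mol below the starting molecule: so the saddle point of step 2 lies 25.0 kcal/mol above the starting molecule.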